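`C/[N:9]=[CH:4]/[N:2]=[C:3](N)N`

Start with the groups on the reacting atoms: what do you see? A methyl group sits on N9, two amino groups sit on C3, and C4 carries one hydrogen, while N2 carries no group at all and is joined to C3 and C4 alone. Here is the step as drawn: `C/[N:9]=[CH:4]/[N:2]=[C:3](N)N>>C[N:9]1[C:3](N)(N)[N:2]=[CH:4]1`. A class means here the same pattern of bonds that form, break or change their order, between the same elements; its members are steps of two public data sets, computed anew.

What is the reactant, then? It is an open chain, `C/[N:9]=[CH:4]/[N:2]=[C:3](N)N`, with four reacting atoms in a row: N9, C4, N2, C3. Where are the double bonds? One joins N9 to C4 and the other joins N2 to C3, and a single bond between C4 and N2 links the two. Both ends of the row matter here. At one end stands N9 with its methyl group, and at the other stands C3 with its two amino groups.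

So what happens to the bonds? C3-N9 forms, joining the two ends of the row, and it is the one new bond of the step. Nothing breaks. Three bonds change their order instead. C3-N2 drops to a single bond, C4-N9 drops to a single bond, and C4-N2 rises to a double bond. Does any group change its place? As drawn, none does: the methyl group stays on N9, the amino groups stay on C3, and the hydrogen stays on C4. At the saddle point the reacting atoms form a ring of four atoms.

And the product? It is `C[N:9]1[CH:4]=[N:2][C:3]1(N)N`, an uncharged isomer of the reactant and a ring of four atoms. C3 now bears four single bonds, to its two amino groups, N2 and N9, and N9 bears three single bonds, to its methyl group, C3 and C4.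

The geometries come from B3LYP-D3(BJ)/def2-SVP; the barriers, electronic energies in the gas phase, count from the minimum at the reactant end of the path. Between M06-2X/def2-TZVP and ωB97M-V/def2-TZVP this step's barrier moves by -1.9 kcal/mol: from 41.7 kcal/mol to 39.8 kcal/mol. The 33 steps of its class computed alike show -1.9 kcal/mol in the median for that change, eight of ten between -2.3 kcal/mol and -1.4 kcal/mol: this step lies inside that span. In eight of ten or more of these steps the class's median, added to the barrier at M06-2X/def2-TZVP, gave the barrier at ωB97M-V/def2-TZVP to within 0.5 kcal/mol: on a next step of the class computed alike allow for that much. For this step the sum is 39.8 kcal/mol and the barrier at ωB97M-V/def2-TZVP 39.8 kcal/mol: 0.0 kcal/mol apart, within the allowance; taken as it is, the barrier at M06-2X/def2-TZVP misses that at ωB97M-V/def2-TZVP by 1.9 kcal/mol; this step is one of the 33 steps counted.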